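In `C/[N+:7]([CH2-:8])=[CH:9]/C#N.FC(F)(F)[CH:5]=[CH2:1]>>C[N:7]1[CH2:8][CH2:1][C@H:5](C(F)(F)F)[C@H:9]1C#N` two bonds have to be made, C9-C5 and C8-C1. The step drawn here, read from left to right, is a 1,3-dipolar cycloaddition of an azomethine ylide to an alkene. The ylide `[CH2-:8]/[N+:7](C)=[CH:9]\C#N` is a chain of three atoms, C8, N7 and C9, with nitrogen in the middle. N7 carries the positive formal charge and a methyl group, and it is drawn with a double bond to C9. C8 is a methylene carbon with two hydrogens and the negative formal charge. C9 bears one hydrogen and a cyano group. The alkene `[CH2:1]=[CH:5]C(F)(F)F` has the double bond C5-C1. Its terminal carbon C1 is a methylene end with two hydrogens, and C5 bears one hydrogen and a trifluoromethyl group. The two ends of the ylide chain are the atoms that meet the alkene: C8 bonds to C1, and C9 bonds to C5. This pairing joins the two methylene carbons to each other and the two carbons that hold a group beyond hydrogen to each other. In the same step, C5-C1 and N7-C9 each drop to a single bond. No bond breaks outright, and the methyl, cyano and trifluoromethyl groups pass into the product with their bonds as drawn. The transition state of this step is the endo one. The product `C[N:7]1[CH2:8][CH2:1][C@H:5](C(F)(F)F)[C@H:9]1C#N` contains a new five-membered ring made of N7, C8, C1, C5 and C9, and it carries no formal charge. C5 and C9 are now drawn as stereocentres, each with one hydrogen, two ring neighbours and its own group: trifluoromethyl on C5, cyano on C9. The geometries come from B3LYP-D3(BJ)/def2-SVP; the barriers, electronic energies in the gas phase, count from the complex of the two partners. A complex of the two molecules lies 7.2 kcal/mol below them at M06-2X/def2-TZVP, and the saddle point 1.1 kcal/mol below them: counted from the separated molecules the barrier would be negative, so the barriers here count from the complex. Between M06-2X/def2-TZVP and ωB97M-V/def2-TZVP this step's barrier moves by -0.5 kcal/mol: from 6.1 kcal/mol to 5.6 kcal/mol. The 308 steps of its class computed alike show -0.3 kcal/mol in the median for that change, eight of ten between -0.6 kcal/mol and +0.2 kcal/mol: this step lies inside that span. The class's median move, -0.3 kcal/mol, is small: what counts on a next step of this class computed alike is the allowance: the barrier at M06-2X/def2-TZVP with the median added came within 0.5 kcal/mol of the barrier at ωB97M-V/def2-TZVP in eight of ten or more of these steps. This step's own sum, 5.8 kcal/mol, misses its barrier at ωB97M-V/def2-TZVP by 0.2 kcal/mol: within the allowance; taken as it is, the barrier at M06-2X/def2-TZVP misses that at ωB97M-V/def2-TZVP by 0.5 kcal/mol; this step is itself among the 308 steps counted.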